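How does the step `C[C@:7]12[C@H](CC#N)C[C@H:3]([N:5]=[N:8]1)[N:6]=[N:1]2>>C[C:7]1=[N:8][N:5]=[CH:3]C[C@H]1CC#N.[N:6]#[N:1]` run along its path, which bonds change on the way, where does its transition state stand and how high is its barrier?

C7 is a bridgehead carbon that carries a methyl group, the two nitrogens N1 and N8, and a ring carbon bearing the cyanomethyl group. C3 is the other bridgehead, and it carries one hydrogen, the two nitrogens N5 and N6, and a methylene group. That methylene group links C3 to the ring carbon with the cyanomethyl group, so a bridge of two carbons spans the bridgeheads. Two bridges of two nitrogens span them as well: N1 and N6 are doubly bonded to each other in one, N5 and N8 in the other. The cyanomethyl group stands next to C7 and on no reacting atom.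

The step drawn here, read from left to right, is a retro-Diels-Alder loss of dinitrogen from the bicyclic adduct of an azine and an alkene.

Two bonds must break, C7-N1 and N6-C3, and the pair N1 and N6 leaves as dinitrogen, `N#N`. What stays behind is the six-membered ring of `C[C:7]1=[N:8][N:5]=[CH:3]C[C@H]1CC#N`. In that ring C7-N8 rises to a double bond, and so does C3-N5, while N5-N8 drops to a single bond.

From the structures one would expect the two bonds to go in one concerted event, through a single transition state and with no intermediate. The forecaster reasoned that the new pi bonds should form as the two sigma bonds stretch. The forecaster argued that the step should be strongly downhill, since it would gain the strong triple bond of dinitrogen and a conjugated ring while losing only two ordinary carbon-nitrogen single bonds. A strongly downhill concerted step should have a transition state that resembles the reactant, and the forecaster judged it early. The forecaster reasoned that partial radical or cationic character should be better supported at C7 by its methyl group and the adjacent alkyl carbon. Stretching the bond to the more substituted carbon should be easier, so the forecaster expected C7-N1 to run ahead of N6-C3 within that single stage. The forecaster reasoned that the stability of the departing dinitrogen should lower the barrier, and it guessed a definite figure for it.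

Now the path itself, read from the reactant end. The level is B3LYP-D3(BJ)/def2-SVP in the gas phase and the energies are given in electronic energy, unless something else is named; a barrier is counted from the minimum at the reactant end of the path. Bond orders are Wiberg bond orders in the IAO basis.

The place to look on the climb is at the lengths and bond orders of C7-N1 and N6-C3. 26% into the stretch of the path in which the bonds change, the electronic energy at B3LYP-D3(BJ)/def2-SVP in the gas phase stands at 9.6 kcal/mol above the minimum at the reactant end of the path; C7-N1 is 1.79 Å long (bond order 0.60), N6-C3 is 1.76 Å long (0.63).

Where along this stretch does the saddle point stand? The transition state lies at 30% of the stretch of the path in which the bonds change. What do the two breaking bonds look like at the top? 30% into the stretch of the path in which the bonds change, the electronic energy at B3LYP-D3(BJ)/def2-SVP in the gas phase stands at 9.9 kcal/mol above the minimum at the reactant end of the path; C7-N1 is 1.83 Å long (bond order 0.54), N6-C3 is 1.81 Å long (0.57). Which of them has gone further there? At the transition state, C7-N1 and N6-C3 are about equally far along. The blind forecast that the transition state would be early does not hold: judged by how far the bond changes have come, the transition state is central.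

How high is that saddle point? The climb comes out as a barrier in electronic energy above the minimum at the reactant end of the path at B3LYP-D3(BJ)/def2-SVP in the gas phase that comes to 9.9 kcal/mol. Beside it stands a barrier in electronic energy above the minimum at the reactant end of the path at ωB97M-V/def2-TZVP//B3LYP-D3(BJ)/def2-SVP in the gas phase that comes to 12.8 kcal/mol. The blind forecast of 27.0 kcal/mol for the barrier in electronic energy above the minimum at the reactant end of the path at B3LYP-D3(BJ)/def2-SVP in the gas phase lies 17.1 kcal/mol over the calculated value.

Do the two breaking bonds change one after the other? C7-N1 reaches half of its change at 35% of the stretch of the path in which the bonds change, and N6-C3 reaches half of its change at 36% of that stretch. The sequence: the blind forecast that C7-N1 would change before N6-C3 along the path does not hold: along the path C7-N1 and N6-C3 change together. As for the shape of the profile, the forecast that the path would run in one stage holds: along the path the bonds change in one stage.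

On the way down, the same two bonds are the ones to look at, now with the energy on the far side of the saddle point. 73% into the stretch of the path in which the bonds change, the electronic energy at B3LYP-D3(BJ)/def2-SVP in the gas phase stands at 8.5 kcal/mol below the minimum at the reactant end of the path; C7-N1 is 2.22 Å long (bond order 0.12), N6-C3 is 2.24 Å long (0.12). The point at 73% of that stretch is not the path's end: its energy stands 27.7 kcal/mol above the minimum at the product end of the path. The calculation gives a reaction energy in electronic energy between the minima at the two ends of the path at B3LYP-D3(BJ)/def2-SVP in the gas phase that comes to -36.2 kcal/mol.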